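The cyclopropyl member: `c1c[c:8]2[c:2]([cH:3][cH:6]1)[CH2:5][C@H:7]2C1CC1>>c1c/[c:8](=[CH:7]\C2CC2)[c:2](=[CH2:5])[cH:3][cH:6]1`

The oxazol-2-yl member: `c1cc[c:2]2[c:8](c1)[C@H:7](c1ncco1)[CH2:5]2>>c1cc[c:2](=[CH2:5])/[c:8](=[CH:7]/c2ncco2)c1`

The two reactions drawn here belong to one class: read from left to right, each is an electrocyclic ring opening of a cyclobutene.

One group is swapped between the two structures, the group on C7: the cyclopropyl member carries a cyclopropyl group there, the oxazol-2-yl member an oxazol-2-yl group. The cyclopropyl group is a three-membered carbon ring. The oxazol-2-yl group is a five-membered ring holding one oxygen and one nitrogen, joined through the carbon that stands between them. Each reactant is a benzene ring fused to a four-membered ring. This second ring consists of C2, C8, C7 and C5: C2 and C8 belong to the benzene ring as well, C5 is a methylene carbon, and C7 bears one hydrogen and the group. In both members the C5-C7 bond breaks, and the group therefore sits directly on one end of the breaking bond. No bond forms between atoms that start apart. C5-C2 rises to a double bond, C8-C7 rises to a double bond, and C8-C2 drops to a single bond. Each product is a six-membered carbon ring with two double bonds leading out of it: one to a methylene end and, on the neighbouring ring carbon, one to a carbon that still bears the group.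

Every barrier below is an electronic energy at B3LYP-D3(BJ)/def2-SVP; the energies in both media rest on the geometries optimised in the gas phase; for either member a barrier is the height above the reactant at its lowest located minimum; at 1.0 kcal/mol or less a gap counts as too close to call. In the gas phase the calculation gives 37.3 kcal/mol for the cyclopropyl member and 32.7 kcal/mol for the oxazol-2-yl member; between the two lies a gap of 4.6 kcal/mol, the oxazol-2-yl member being the lower. In a conductor-like polarizable continuum model of toluene one finds a barrier of 36.8 kcal/mol for the cyclopropyl member and of 32.7 kcal/mol for the oxazol-2-yl member; the gap is 4.1 kcal/mol, and the lower barrier is the oxazol-2-yl member's. Between the gas phase and the conductor-like model of toluene the two barriers move by -0.5 kcal/mol (the cyclopropyl member) and 0.0 kcal/mol (the oxazol-2-yl member); the oxazol-2-yl member's barrier less the cyclopropyl member's makes a gap of -4.6 kcal/mol before the change and of -4.1 kcal/mol after, a move of 0.5 kcal/mol. Among 177 counted pairs that 120 reactions of the class form, a gap moves by 0.1 kcal/mol in the median where a barrier moves by 0.1 kcal/mol (sizes alone), and by 0.2 kcal/mol or less in eight pairs of ten; the order that is called in the gas phase, in 110 pairs, stands in the conductor-like model of toluene in 108, is turned round in none and is too close to call in 2; the count takes in this pair too. With a further pair of the class in view, the gap in the conductor-like model of toluene is usually found within 0.2 kcal/mol of the gap in the gas phase; the barriers themselves move no further in this class: 0.1 kcal/mol in the median against 0.1 kcal/mol; these numbers leave aside how near the continuum model comes to the truth. Worked on this pair: a move of 0.5 kcal/mol, beyond the allowance of 0.2 kcal/mol; the order of the two holds, with the oxazol-2-yl member the lower in the gas phase as in the conductor-like model of toluene.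

How often such an estimate holds was counted on some computed cases of the class; for further cases it may hold less often.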